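The forecaster had the drawn structures and the list of bonds that change in front of it, and no number of any kind.

The step as drawn is `C/C(=C\Cc1cc(O)[cH:6][cH:7][c:1]1O)CCc1c(C)c(O)c(O)c(C=O)c1C.[CH3:8]>>C/C(=C\CC1=CC(O)=[CH:6][C@H:7]([CH3:8])[C:1]1O)CCc1c(C)c(O)c(O)c(C=O)c1C`.

In kind, the step is an addition of a small carbon radical to a carbon of a six-membered aromatic ring.

C7 is a ring carbon that carries a hydrogen, and its ring neighbours are C6 and C1. C1 bears a hydroxyl group. The methyl carbon C8 forms a new bond to C7, and no bond breaks. C7-C1 and C6-C7 are ring bonds of the arene in the reactant and single bonds in the product, where the radical is drawn on C1.

From these structures one would expect C7 to pyramidalise and the ring to give up its aromatic stabilisation. The forecaster reasoned that this loss would be the main cost of the step, since no bond breaks. It reasoned that the strong new carbon-carbon bond would offset that cost early on. The transition state should therefore be early, with a long forming bond. The forecaster thought that the hydroxyl group on C1 would stabilise the spin on that carbon by donating a lone pair. The forecaster assumed a plain unsubstituted arene as its yardstick for the barrier. It expected the hydroxyl stabilisation and the larger, more polarisable substrate to bring the barrier under that yardstick. The forecaster expected the forming C7-C8 distance to be near the usual value for early radical additions to aromatic rings, and it thought this one would be just under that value.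

Now for the calculation.

Energies are gas-phase electronic energy, counted from the separate molecules.

OrbMol v2 (a neural network potential) provided the energies and structures.

For the addition of the methyl radical at C7, the calculation arrives at a barrier that comes to 8.6 kcal/mol. The barrier rests on one initial conformer.

The blind forecast of 6.5 kcal/mol for the barrier lies 2.1 kcal/mol under the calculated value.

Next comes a reaction energy that comes to -17.9 kcal/mol between the separate, relaxed molecules of the two sides.

The geometry begins with the ring. Around C7 the ring has C7-C1 measuring 1.38 Å at the start of the path and a C6-C7 distance of 1.39 Å at the path's reactant end. Next come a C7-C1 distance of 1.41 Å at the saddle and a C6-C7 distance of 1.41 Å in the transition structure. Then come a C7-C1 distance of 1.50 Å at the product end and a C6-C7 distance of 1.50 Å at the path's product end.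

That leaves the new bond itself. The methyl carbon sits on the ring with C7-C8 of length 1.54 Å in the path's last minimum. The forming bond shows a C7-C8 separation of 2.18 Å at the transition state.

The guess of 2.28 Å for C7-C8 is 0.10 Å longer than the calculated value. The potential was built to copy ωB97M-V with def2-TZVPD. To agree with DFT on like steps, the energy of the separated reactants was raised by four tenths of a kcal/mol.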